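Which bonds have to be made and broken here, and between which labelled atoms? Look at the reaction as drawn: `N#C[C:6]1=[C:8](C#N)[C@H:5]2[CH2:11][CH2:10][C@@H:3]1[CH:2]=[C:4]2c1ccco1>>N#C[c:6]1[c:8](C#N)[cH:5][c:4](-c2ccco2)[cH:2][cH:3]1.[CH2:11]=[CH2:10]`. The step drawn here, read from left to right, is a retro-Diels-Alder loss of an alkene from a bicyclooctadiene to an arene.

Two bonds have to break: C5-C11 and C3-C10. Which new bond has to be made between atoms that were apart? None: every other change is a change of order on a bond that the reactant already has.

What is the reactant? It is a bicyclic molecule with two bridgehead carbons, C5 and C3, joined by three two-carbon bridges, and each bridgehead bears one hydrogen. One bridge is the double bond C8-C6: C8 is bonded to C5, C6 is bonded to C3, and each of the two bears a cyano group. Another bridge is the double bond C2-C4: C4 is bonded to C5 and bears a furan ring through the furan carbon next to its oxygen, while C2 is bonded to C3 and bears one hydrogen. The remaining bridge is saturated: the methylene groups C11 and C10, with C11 bonded to C5 and C10 bonded to C3. Any two bridges close a six-membered ring with the bridgeheads.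

And the bond orders? C5-C8, C5-C4, C6-C3 and C3-C2 gain double-bond character, C8-C6 and C2-C4 drop in bond order, and C10-C11 rises to a double bond.

What is new in the products? One molecule becomes two. C3, C2, C4, C5, C8 and C6 now form a benzene ring, with cyano groups on the neighbouring atoms C6 and C8, the furan ring on C4, and one hydrogen each on C5, C3 and C2. Beside it stands ethene, made of C10 and C11.

In this class one molecule passes through the saddle point; level, geometries and harmonic frequencies: B3LYP-D3(BJ)/def2-SVP; an ideal gas, 298.15 K, 1 atm; barriers count from the reactant at its lowest located minimum. The Gibbs free energy of activation is the electronic barrier plus the changes in zero-point energy and thermal enthalpy, plus the entropy term, which is minus the temperature times the change in entropy. 31.0 kcal/mol in electronic energy, 27.8 kcal/mol in free energy: a correction of -3.2 kcal/mol. By itself the entropy term is -0.6 kcal/mol: on one molecule's way to the saddle point, translation and nearly all rotation stay as they were. Four in five of 113 counted reactions of the class show a correction from -3.4 kcal/mol to -2.7 kcal/mol, median -3.0 kcal/mol; here it lies inside that range. A margin of 0.4 kcal/mol around the electronic barrier less 3.0 kcal/mol took in at least four in five of these reactions: keep it for a further reaction. Here: 28.0 kcal/mol with the median correction, 27.8 kcal/mol by the calculation: 0.2 kcal/mol apart, inside the margin.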